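In `C1COC([C:1](=[CH2:3])[CH2:6][O:2][C:8]#[N:9])O1>>C1COC([C:1]([CH2:3][N:9]=[C:8]=[O:2])=[CH2:6])O1`, the alkene carbon C1 carries a five-membered ring of three carbons and two oxygens, joined to C1 through the ring carbon that stands between the two oxygens. The step drawn here, read from left to right, is a [3,3]-sigmatropic rearrangement of an allylic cyanate or thiocyanate to an isocyanate or isothiocyanate. The reactant `[CH2:3]=[C:1]([CH2:6][O:2][C:8]#[N:9])C1OCCO1` is the allylic cyanate: C1 bears two methylene carbons, C3 by a double bond and C6 by a single bond, and C6 carries O2, which bears the cyano group made up of C8 and N9. In the product `[CH2:6]=[C:1]([CH2:3][N:9]=[C:8]=[O:2])C1OCCO1`, the isocyanate group stands on C3, bonded through N9, and C6 is the methylene end of the alkene. The new bond N9-C3 forms, and O2-C6 breaks. Within the allyl unit, C1-C3 drops to a single bond and C6-C1 rises to a double bond. Within the cyanate unit, C8-O2 rises to a double bond and N9-C8 drops from a triple to a double bond. At the saddle point the reacting atoms form a ring of six atoms: N9, C8, O2, C6, C1 and C3. The barriers told here are electronic energies, all at B3LYP-D3(BJ)/def2-SVP; the geometries are those optimised in the gas phase, and a solvent model enters by single-point energies on them; barriers are heights above the reactant at its lowest located minimum. This step's barrier is 15.6 kcal/mol in a conductor-like polarizable continuum model of acetonitrile and 15.3 kcal/mol in the SMD (solvation model based on density) continuum model of acetonitrile, a shift of -0.3 kcal/mol with the change of model. Across the 384 steps counted in this class, the median of the shifts is -0.7 kcal/mol, and -1.3 kcal/mol to -0.3 kcal/mol is the span of eight in ten; this step belongs to those counted and lies at the upper edge of that span. For a further step that belongs to this class, the barrier in the conductor-like model of acetonitrile less 0.7 kcal/mol serves as the estimate of the one in the SMD model of acetonitrile; that estimate has a margin of 0.6 kcal/mol, the span's greatest distance from the median; that margin is on the change of model alone; the margin of this class is larger than half of its median shift (0.6 kcal/mol against 0.7 kcal/mol): in eight of ten counted steps the barrier shifts the same way, by -1.3 kcal/mol at one end and -0.3 kcal/mol at the other. This step's barrier by the rule is 15.6 kcal/mol less 0.7 kcal/mol, which is 14.9 kcal/mol; the calculation in the SMD model of acetonitrile gives 15.3 kcal/mol; the two lie 0.4 kcal/mol apart, inside the margin; without the 0.7 kcal/mol of the rule the gap is 0.3 kcal/mol, the smaller of the two: here the 0.7 kcal/mol takes the estimate further off.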